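What sits where, straight from the drawing: `N#CC[N:9]=[N+:4]=[N-:2].O=[N+]([O-])c1ccc([C:8]#[CH:6])cc1>>N#CC[n:9]1[n:4][n:2][cH:6][c:8]1-c1ccc([N+](=O)[O-])cc1`. N9 carries the cyanomethyl group, a methylene linking it to the cyano group. N4 is the middle nitrogen of the chain, with the formal plus charge, and N2 is the bare end, with the formal minus charge. C8 is the alkyne carbon that carries the nitrophenyl ring, and C6 is the terminal alkyne carbon with its hydrogen. As drawn, from left to right, this step is a 1,3-dipolar cycloaddition of an azide to an alkyne. Partner A is `N#CC[N:9]=[N+:4]=[N-:2]`, which bears N2, N4 and N9, and partner B is `[CH:6]#[C:8]c1ccc([N+](=O)[O-])cc1`, which bears C6 and C8. Two bonds form: N9-C8 and N2-C6. The product holds a five-membered ring, with three nitrogens in a row.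

Convention for everything below: bond orders are Wiberg bond orders in the IAO basis and charges are IAO charges, at B3LYP-D3(BJ)/def2-SVP.

What would one expect from the structures alone? The forecaster reasoned that both partners would be electron-poor, the alkyne through the nitro group and the azide through the cyanomethyl group. It judged that such a pairing would be poorly matched, and it expected no relief in the barrier from it. It also expected the cyanomethyl arm to come close to the nitrophenyl ring, at some extra cost in the barrier. For the geometry, the forecaster mistook N2 for the more nucleophilic end of the azide, which is in fact the substituted nitrogen N9, and reasoned that C6 would be the more exposed, more electrophilic end of the alkyne. It expected N2-C6 to be the shorter bond and the one further along in bond order. It expected N9-C8 to trail, since that bond would join two substituted atoms.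

Now the optimised saddle point, which has N9-C8 at 2.25 Å and N2-C6 at 2.10 Å at the transition state. Take N9-C8: the forecast of 2.35 Å for N9-C8 turned out 0.10 Å too long, which counts as a hit. The forecast of 2.15 Å for N2-C6 turned out 0.05 Å too long, which counts as a hit.

How far have the new bonds come? The same structure carries a bond order of 0.24 for N9-C8 and a bond order of 0.34 for N2-C6. On average the two forming bonds stand at 22% of their change in bond order, and the transition state is early. The old bonds in the ring show a bond order of 2.13 for N4-N2 at the transition state and a bond order of 2.49 for C8-C6. The blind forecast that N2-C6 would be further along than N9-C8 at the transition state has the numbers leaning in its favour: they put N2-C6 ahead, though not by enough on every measure for a firm call.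

Is there an intermediate on the way? The path runs in one stage, with a single imaginary frequency of 443i cm-1 at the saddle point.

Now the height. The setting, unless another is named: electronic energy, PBE0-D3(BJ)/def2-TZVP//B3LYP-D3(BJ)/def2-SVP, the gas phase, with a barrier measured from the complex of the two partners. The climb comes out as a 19.8 kcal/mol barrier above the complex of the two partners, in electronic energy at PBE0-D3(BJ)/def2-TZVP//B3LYP-D3(BJ)/def2-SVP in the gas phase. The blind forecast of 28.0 kcal/mol for the barrier in electronic energy above the complex of the two partners at PBE0-D3(BJ)/def2-TZVP//B3LYP-D3(BJ)/def2-SVP in the gas phase turned out 8.2 kcal/mol too high.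

And where does the step end? With the ring closed, the calculation arrives at a reaction energy that comes to -70.2 kcal/mol between the minima at the two ends of the path, in electronic energy at PBE0-D3(BJ)/def2-TZVP//B3LYP-D3(BJ)/def2-SVP in the gas phase. PBE0-D3(BJ)/def2-TZVP puts this step's reaction energy too low: on the same geometries ωB97M-V/def2-TZVP gives -66.7 kcal/mol.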